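I begin with what the forecaster could see. It had the structures, the bonds that change, the level, the medium and the question. It had no number from the calculation.

The reaction as drawn: `c1ccc([C@@H](n2c(c(NC(OC(C)(C)C)=O)n[c:5]([Cl:7])c2C)=O)C(N[C@@]2(C(=O)O)[C@H](C=C)C2)=O)cc1.C1[NH:1]CCC1>>C1C[NH+:1]([c:5]2c(C)n(c(=O)c(NC(=O)OC(C)(C)C)n2)[C@@H](C(=O)N[C@@]2(C(O)=O)[C@H](C=C)C2)c2ccccc2)CC1.[Cl-:7]`.

What happens here is an attack of a neutral amine on a chlorine-bearing heteroaryl carbon.

I read the drawing. The substrate carries Cl7 on C5, a ring carbon. The pyrrolidine brings N1, a ring nitrogen with one hydrogen. On the right, N1 keeps that hydrogen and bears a positive charge, and chloride stands apart. C5-N1 forms. C5-Cl7 breaks.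

Now the forecaster's reasoning. The forecaster reasoned that two neutral molecules giving a cation and an anion would pay for that charge separation in the gas phase. It thought this cost should dominate the energetics. It judged C5 only moderately activated. It expected the ring imine nitrogen and the carbonyl group to accept some incoming electron density. It expected the methyl group and the carbamate nitrogen to push density back in. It judged an addition intermediate unlikely to be a deep minimum in the gas phase. It expected one late transition state, nearly concerted. It expected C5-N1 to be largely formed but longer than a finished bond. It expected C5-Cl7 to be stretched well past its normal length and unbroken. It reasoned that the barrier should combine an electronic cost with the entropy lost when two molecules join.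

I turn to the calculation. The coordinates and energies were obtained with a neural network potential named OrbMol v2. Gas-phase free energy (low modes treated after Grimme, 298 K, 1 atm) is meant, counted from the isolated molecules.

How high is the step? The calculation arrives at a barrier of 40.6 kcal/mol. The blind guess of 37.0 kcal/mol for the barrier was 3.6 kcal/mol too low. The path was traced from one starting conformer.

Next I go to the saddle point. The charges and the Wiberg bond orders stem from GFN2-xTB.

I take charge at once. The pyrrolidine has given up electron density at the saddle point, and the substrate has taken up electron density at the transition state.

Now the bond that forms. The saddle point shows C5-N1 with a bond order of 0.48 at the transition state. The product shows a C5-N1 length of 1.46 Å at the end of the path. The transition state has C5-N1 at 1.85 Å in the transition state. The guess of 1.72 Å for C5-N1 turned out 0.13 Å too short.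

I commit to the other bond. The saddle point offers C5-Cl7 with a bond order of 0.64. The reactant has C5-Cl7 measuring 1.74 Å at the reactant end of the path. The saddle point has C5-Cl7 of length 2.04 Å in the transition state. The guess of 2.25 Å for C5-Cl7 lay 0.21 Å too long. The potential mimics ωB97M-V in def2-TZVPD. The energy of the saddle point was lowered by three tenths of a kcal/mol, to agree with DFT on related steps.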